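What could the forecaster see? The drawn structures, the bonds that change, the level, the medium and the question put to it. What it could not see is any number from the calculation. We begin where it began, at the board, with the step written out: `C1C[C:3](=[O+:5][BH3-:6])CCO1>>C1C[CH:3]([O:5][BH2:6])CCO1`

As drawn, from left to right, this step is a hydride shift from boron to carbon in the Lewis adduct of a borane and a carbonyl compound.

Let us read the left side together. B6 sits on O5 and carries a formal negative charge. O5 carries a formal positive charge and is joined to C3 by a double bond. C3 belongs to a six-membered ring that also holds an ether oxygen. H6 is one of the three hydrogens on boron. On the right side the former H6 stands on C3, and neither boron nor oxygen carries a formal charge any more. So H6-C3 forms, B6-H6 breaks, and C3-O5 drops to a single bond.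

The forecaster reasoned that the positive oxygen would make C3 strongly electrophilic. The forecaster judged that the product would lie far lower in energy than the adduct, so the step should be strongly downhill. It thought that the cyclic route of H6 from boron to carbon would carry a penalty. It reasoned that the driving force and the tether through O5 would offset that penalty. The forecaster concluded that the activated carbon should ease the climb from the adduct minimum. With that driving force the transition state should come early. There B6-H6 should be stretched only somewhat, and H6-C3 should still be long.

Now we open the calculation and fix the terms for what comes. What follows is free energy (harmonic, 1 atm) at ωB97M-V/def2-TZVP on geometries from B3LYP-D3(BJ)/def2-SVP in the gas phase wherever nothing else is named, with each barrier counted from the minimum at the reactant end of the path.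

What does a surrounding continuum do to the climb? Going from the gas phase to a conductor-like polarizable continuum model of toluene at B3LYP-D3(BJ)/def2-SVP, in electronic energy, raises the barrier, counted from the reactant at its lowest located minimum, by 1.4 kcal/mol. For the second solvent, going from the gas phase to a conductor-like polarizable continuum model of acetonitrile at B3LYP-D3(BJ)/def2-SVP, in electronic energy, raises the barrier, counted from the reactant at its lowest located minimum, by 2.3 kcal/mol.

We come back to the isolated molecule and ask how high the climb itself is. On the geometries optimised at B3LYP-D3(BJ)/def2-SVP, the saddle point's and those of the minima on both sides, the barrier in free energy (harmonic, 1 atm) above the minimum at the reactant end of the path in the gas phase comes to 18.7 kcal/mol at B3LYP-D3(BJ)/def2-SVP, 19.2 kcal/mol at B3LYP/6-31G(d), 17.4 kcal/mol at M06-2X/6-31G(d), 16.8 kcal/mol at PBE0-D3(BJ)/def2-TZVP and 16.8 kcal/mol at ωB97M-V/def2-TZVP. The blind forecast of 9.0 kcal/mol for the barrier in free energy (harmonic, 1 atm) above the minimum at the reactant end of the path at ωB97M-V/def2-TZVP//B3LYP-D3(BJ)/def2-SVP in the gas phase lies 7.8 kcal/mol under the calculated value.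

And where does the step end? The two ends of the path are joined by a -26.3 kcal/mol reaction energy in free energy (harmonic, 1 atm) between the minima at the two ends of the path at ωB97M-V/def2-TZVP//B3LYP-D3(BJ)/def2-SVP in the gas phase.

Next we look at the saddle point as a structure, and we ask what moves in it. It carries a single imaginary frequency of 235i cm-1. Of the stretching of the two forming and breaking bonds in the imaginary mode, H6-C3 makes up 99%. The path runs in one stage.

We write the two drawn bonds on the board and take them one at a time. The carbon end of the hydrogen's journey comes up now. The path ends with an H6-C3 distance of 1.10 Å at the product end of the path, and the saddle point has an H6-C3 distance of 2.08 Å at the transition state. The forecast of 1.42 Å for H6-C3 is 0.66 Å shorter than the calculated value.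

Then we go to the boron end of the same hydrogen. The path starts with a B6-H6 distance of 1.22 Å at the reactant end of the path, and the saddle point has a B6-H6 distance of 1.24 Å at the transition state. The forecast of 1.36 Å for B6-H6 is 0.12 Å longer than the calculated value.

Distances are one view of the saddle point, and the electrons give another. For the bonding and the atoms, by bond order is meant the Wiberg bond order in the IAO basis, by charge the IAO charge, at B3LYP-D3(BJ)/def2-SVP.

We compare each atom at the two places on the path. The carbon comes with C3 with a charge of 0.41 e at the reactant end of the path and C3 with a charge of 0.46 e at the transition state. The boron comes with B6 with a charge of -0.27 e at the reactant end of the path and B6 with a charge of -0.20 e at the transition state. The migrating hydrogen comes with H6 with a charge of -0.04 e at the reactant end of the path and H6 with a charge of -0.03 e at the transition state.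

Now the four bonds around the moving hydrogen, all at the saddle point. The structure shows an H6-C3 bond order of 0.06 and a B6-H6 bond order of 0.88. Around the oxygen it shows a C3-O5 bond order of 1.46 and a B6-O5 bond order of 0.55.

How far have the two drawn bonds come? H6-C3 stands at 5% of its change in bond order, and B6-H6 stands at 10% of its change in bond order. The calculation assigns the step a synchronicity of 0.65 at the transition state. On average the two forming and breaking bonds stand at 7% of their change in bond order at the transition state. On the position of the saddle point along the path, the blind forecast that the transition state would be early holds: the transition state is early.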